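`Brc1ccc([C:8]([CH2:1][CH2:5][CH:7]=[CH2:9])=[CH2:2])cc1`

Six atoms form the ring in which the bonds change at the saddle point: C2, C8, C1, C5, C7 and C9. The reaction as drawn is `Brc1ccc([C:8]([CH2:1][CH2:5][CH:7]=[CH2:9])=[CH2:2])cc1>>Brc1ccc([C:8](=[CH2:1])[CH2:2][CH2:9][CH:7]=[CH2:5])cc1`. Reading the left side, C8 carries the bromine-bearing benzene ring and has a double bond to C2 and a single bond to C1. From C1 the chain runs through C5 to C7, and C7 has a double bond to C9. Going to the right side, C9-C2 forms and C5-C1 breaks. C1-C8 rises to a double bond and C7-C5 rises to a double bond. C8-C2 drops to a single bond and C9-C7 drops to a single bond.

As drawn, from left to right, this step is a Cope rearrangement. The molecules on the two sides of this step are the same, though atoms have changed places: the step is degenerate.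

Anyone planning around this step has two plain questions. How high is the barrier? How far does that number differ from one level of theory to the next? The saddle point and the minima on both sides were optimised at B3LYP-D3(BJ)/def2-SVP, in gas phase, and every other level here is a single point on those geometries. What follows is electronic energy at B3LYP-D3(BJ)/def2-SVP in the gas phase, with each barrier counted from the reactant at its lowest located minimum, wherever nothing else is named.

Take the shifts before the barriers themselves. The first change of level keeps the density functional and swaps the basis set. Set against B3LYP-D3(BJ)/def2-SVP, B3LYP-D3(BJ)/def2-TZVP//B3LYP-D3(BJ)/def2-SVP raises the barrier, counted from the reactant at its lowest located minimum, by 1.6 kcal/mol; both barriers are in electronic energy in the gas phase. Next, that basis set stays and a second functional comes in. Set against B3LYP-D3(BJ)/def2-SVP, PBE0-D3(BJ)/def2-TZVP//B3LYP-D3(BJ)/def2-SVP lowers the barrier, counted from the reactant at its lowest located minimum, by 1.7 kcal/mol; both barriers are in electronic energy in the gas phase. A third functional on that basis set comes after it. Set against B3LYP-D3(BJ)/def2-SVP, ωB97M-V/def2-TZVP//B3LYP-D3(BJ)/def2-SVP raises the barrier, counted from the reactant at its lowest located minimum, by 6.6 kcal/mol; both barriers are in electronic energy in the gas phase. The last level has a functional and a basis set of its own. Set against B3LYP-D3(BJ)/def2-SVP, M06-2X/6-31G(d)//B3LYP-D3(BJ)/def2-SVP raises the barrier, counted from the reactant at its lowest located minimum, by 2.0 kcal/mol; both barriers are in electronic energy in the gas phase.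

Now the barriers, in the same order of levels. In the calculation, the geometry's own level has a 29.9 kcal/mol barrier at B3LYP-D3(BJ)/def2-SVP in the gas phase, in electronic energy, above the reactant at its lowest located minimum. The same functional on the second basis set comes to a 31.5 kcal/mol barrier at B3LYP-D3(BJ)/def2-TZVP//B3LYP-D3(BJ)/def2-SVP in the gas phase, in electronic energy, above the reactant at its lowest located minimum. The second functional stands at a 28.2 kcal/mol barrier at PBE0-D3(BJ)/def2-TZVP//B3LYP-D3(BJ)/def2-SVP in the gas phase, in electronic energy, above the reactant at its lowest located minimum. The third functional brings a 36.5 kcal/mol barrier at ωB97M-V/def2-TZVP//B3LYP-D3(BJ)/def2-SVP in the gas phase, in electronic energy, above the reactant at its lowest located minimum. The last level carries a 31.9 kcal/mol barrier at M06-2X/6-31G(d)//B3LYP-D3(BJ)/def2-SVP in the gas phase, in electronic energy, above the reactant at its lowest located minimum.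

The two ends of the step remain, in that order of levels again. The computed values begin with a 0.0 kcal/mol reaction energy at B3LYP-D3(BJ)/def2-SVP in the gas phase, in electronic energy, between the reactant and the product, each at its lowest located minimum and a 0.0 kcal/mol reaction energy at B3LYP-D3(BJ)/def2-TZVP//B3LYP-D3(BJ)/def2-SVP in the gas phase, in electronic energy, between the reactant and the product, each at its lowest located minimum. Then come a 0.0 kcal/mol reaction energy at PBE0-D3(BJ)/def2-TZVP//B3LYP-D3(BJ)/def2-SVP in the gas phase, in electronic energy, between the reactant and the product, each at its lowest located minimum, a 0.0 kcal/mol reaction energy at ωB97M-V/def2-TZVP//B3LYP-D3(BJ)/def2-SVP in the gas phase, in electronic energy, between the reactant and the product, each at its lowest located minimum and a 0.0 kcal/mol reaction energy at M06-2X/6-31G(d)//B3LYP-D3(BJ)/def2-SVP in the gas phase, in electronic energy, between the reactant and the product, each at its lowest located minimum.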